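`c1c[c:5](C2OCCO2)[cH:7][cH:6][c:2]1[O:11][CH2:9][CH:3]=[CH2:1]`

Let us begin with what sits around the reacting atoms. On the left we have a benzene ring, and its carbon C2 carries O11. O11 in turn carries an allyl chain: C9 is the methylene next to the oxygen, C3 is the middle carbon, and C1 is the terminal methylene of the double bond. Beside C2 stands C6, a ring carbon with a hydrogen on it. Across the ring from C2 sits C5, which bears the acetal group, and C7 lies between C5 and C6. Here is the step as we write it on the board: `c1c[c:5](C2OCCO2)[cH:7][cH:6][c:2]1[O:11][CH2:9][CH:3]=[CH2:1]>>C1=C[C:5](C2OCCO2)=[CH:7][C@H:6]([CH2:1][CH:3]=[CH2:9])[C:2]1=[O:11]`. The step drawn here, read from left to right, is a Claisen-type [3,3]-sigmatropic rearrangement of an allyl vinyl or allyl aryl ether, sulfide or amine.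

The drawing tells us what has to change. C6-C1 forms and O11-C9 breaks. C2-O11 rises to a double bond, and so does C9-C3, while C3-C1 drops to a single bond. In the ring, C6-C2 and C6-C7 drop to single bonds, and C7-C5 rises to a double bond.

What would we say from the structures alone? The forecaster expected a single transition state with no intermediate along the way. The forecaster reasoned that bonding C1 to a ring carbon would cost the ring its stabilization, so O11-C9 should loosen ahead of C6-C1 forming. The forecaster judged that this cost would weigh against the gain of a carbonyl, and that the transition state would lie near the middle of the path. The forecaster argued that a boat would carry extra repulsion between the allyl chain and the ring, and that its barrier should sit above that of a chair.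

Now we walk along the path. Here the level is B3LYP-D3(BJ)/def2-SVP in the gas phase, energies are told in electronic energy and a barrier is measured from the minimum at the reactant end of the path, save where something else is named. The path computed for this step runs through the boat saddle point, though the chair is lower in energy. The bond orders are of Wiberg's kind, in the IAO basis and the charges are IAO charges. We keep our eyes on two pairs of atoms, C6 with C1 and O11 with C9. 2% of the way along the stretch of the path in which the bonds change, the electronic energy at B3LYP-D3(BJ)/def2-SVP in the gas phase lies 15.5 kcal/mol above the minimum at the reactant end of the path; C6-C1 measures 2.70 Å (bond order 0.03), O11-C9 measures 1.52 Å (0.86).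

Where does the transition state lie? The transition state is reached at 54% of the stretch of the path in which the bonds change. The blind forecast that the transition state would be central holds: judged by how far the bond changes have come at the transition state, 55% on average (under 40% early, over 60% late), the transition state is central; the per cent of the stretch says where it lies on the way, which is another measure.

How high is the saddle? For its height we have a barrier of 44.4 kcal/mol at ωB97M-V/def2-TZVP//B3LYP-D3(BJ)/def2-SVP in the gas phase, in electronic energy, above the minimum at the reactant end of the path. Beside it stands a barrier of 37.4 kcal/mol at B3LYP-D3(BJ)/def2-SVP in the gas phase, in electronic energy, above the minimum at the reactant end of the path. The blind forecast of 37.0 kcal/mol for the barrier in electronic energy above the minimum at the reactant end of the path at B3LYP-D3(BJ)/def2-SVP in the gas phase was 0.4 kcal/mol too low, which counts as a hit.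

Do O11-C9 and C6-C1 change at one time, or one after the other? The blind forecast that O11-C9 would change before C6-C1 along the path holds: along the path C6-C1 lags behind O11-C9. O11-C9 is half changed at 36% of the stretch of the path in which the bonds change, and C6-C1 is half changed at 65% of that stretch.

How many stages does the path have? The blind forecast that the path would run in one stage holds: the path runs in one stage.

We turn back to C6 with C1 and O11 with C9, toward the close of the stretch. 97% of the way along the stretch of the path in which the bonds change, the electronic energy at B3LYP-D3(BJ)/def2-SVP in the gas phase lies 23.7 kcal/mol above the minimum at the reactant end of the path; C6-C1 measures 1.69 Å (bond order 0.85), O11-C9 measures 2.56 Å (0.03). From the point at 97% of that stretch the energy has 12.4 kcal/mol yet to fall to the minimum at the product end of the path. The calculation gives a reaction energy of 11.3 kcal/mol at B3LYP-D3(BJ)/def2-SVP in the gas phase, in electronic energy, between the minima at the two ends of the path.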